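How high is the barrier for the step `Cl[C:1]#[N+:2][N-:7]c1ccccc1.C1COC([C:8]#[CH:6])O1>>Cl[c:1]1[n:2][n:7](-c2ccccc2)[cH:6][c:8]1C1OCCO1`, how long are the two forming bonds at its transition state, and how far along is that transition state?

The forecaster could see the structures, the bonds that change, the level and the medium, and it could see no number of the calculation. The drawing offers the following. In `Cl[C:1]#[N+:2][N-:7]c1ccccc1`, C1 carries a chlorine and is triply bonded to N2. N2 bears a formal positive charge and is bonded to N7, which bears a formal negative charge and a phenyl group. In `[CH:6]#[C:8]C1OCCO1`, C8 and C6 are joined by a triple bond. C6 is the terminal carbon with its hydrogen, and C8 carries a five-membered ring with two oxygen atoms. Two bonds form. C1-C8 joins the chlorine-bearing carbon to the alkyne carbon with the oxygen ring, and N7-C6 joins the phenyl-bearing nitrogen to the terminal carbon. The result is `Cl[c:1]1[n:2][n:7](-c2ccccc2)[cH:6][c:8]1C1OCCO1`, with a five-membered ring made of C1, N2, N7, C6 and C8.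

The step drawn here, read from left to right, is a 1,3-dipolar cycloaddition of a nitrile imine to an alkyne.

The forecaster reasoned that C1 would be the more electrophilic end of the dipole. It reasoned that C1 would also have the larger frontier orbital coefficient. So C1-C8 should be the shorter of the two forming bonds, and N7-C6 should be the longer. The ring on C8 should lengthen C1-C8 a little. The forecaster expected a strongly exothermic step, so the transition state should be early. Both distances should stay well above bond length at that point. For the barrier, the forecaster thought that the chlorine on C1 would make the dipole a moderately good electrophile. The phenyl group on N7 should stabilize the dipole somewhat and raise the barrier slightly. The ring on C8 should push the barrier up as well. Counting from the complex of the two partners should also add to the apparent barrier.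

Now to the calculation. The optimised transition state has a single imaginary frequency of 246i cm-1, and the path has a single stage. The vibration behind that frequency involves both new bonds: of the stretching of the two forming bonds in the imaginary mode, C1-C8 makes up 64%.

The yardstick for the forming bonds is the end of the path, which has a C1-C8 distance of 1.42 Å at the product end of the path and an N7-C6 distance of 1.37 Å. The new carbon-carbon bond comes in at a C1-C8 distance of 2.38 Å at the transition state. The forecast of 2.22 Å for C1-C8 turned out 0.16 Å too short. The new carbon-nitrogen bond shows an N7-C6 distance of 2.48 Å. The forecast of 2.42 Å for N7-C6 turned out 0.06 Å too short, which counts as a hit.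

Energies come next, and unless something else is named, an energy here is an electronic energy with zero-point energy at ωB97M-V/def2-TZVP on geometries from B3LYP-D3(BJ)/def2-SVP in the gas phase and a barrier is counted from the complex of the two partners. The step as a whole comes with a -111.4 kcal/mol reaction energy in electronic energy with zero-point energy between the minima at the two ends of the path at ωB97M-V/def2-TZVP//B3LYP-D3(BJ)/def2-SVP in the gas phase. For the climb to the transition state, the calculation arrives at a barrier that comes to 7.1 kcal/mol in electronic energy with zero-point energy above the complex of the two partners at ωB97M-V/def2-TZVP//B3LYP-D3(BJ)/def2-SVP in the gas phase. The blind forecast of 14.5 kcal/mol for the barrier in electronic energy with zero-point energy above the complex of the two partners at ωB97M-V/def2-TZVP//B3LYP-D3(BJ)/def2-SVP in the gas phase turned out 7.4 kcal/mol too high.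

Charges and bond orders remain, and charges are IAO charges and bond orders are Wiberg bond orders in the IAO basis, at B3LYP-D3(BJ)/def2-SVP. The carbon that carries the chlorine has -0.11 e on C1 at the reactant end of the path and -0.06 e on C1 at the transition state. Its partner in the new bond has -0.07 e on C8 at the reactant end of the path and -0.08 e on C8 at the transition state. The nitrogen with the phenyl group has -0.19 e on N7 at the reactant end of the path and -0.16 e on N7 at the transition state. The terminal alkyne carbon has -0.20 e on C6 at the reactant end of the path and -0.20 e on C6 at the transition state. The bonds already present in the partners stand at a bond order of 2.01 for C1-N2, a bond order of 1.43 for N2-N7 and a bond order of 2.67 for C8-C6. The two new bonds show a bond order of 0.18 for C1-C8 and a bond order of 0.15 for N7-C6. On the scale from the partners to the ring, C1-C8 has covered 14% of the way to its product bond order, and N7-C6 has covered 12% of the way to its product bond order. The two forming bonds have made 13% of their change in bond order on average. At the transition state, C1-C8 and N7-C6 are about equally far along. The blind forecast that the transition state would be early holds: the transition state is early.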